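What has to be made and broken in this reaction, `C[C:5]1=[CH:6][CH:7]=[CH:9]C1.O=C/[CH:1]=[CH:8]/Cl>>C[C@:5]12C[C@H:9]([CH:7]=[CH:6]1)[C@@H:8](Cl)[C@@H:1]2C=O`, and how high is its barrier?

The step drawn here, read from left to right, is a Diels-Alder reaction.

Start with the bonds. Two have to be made: C5-C1 and C9-C8 are the new bonds, each joining a carbon of one molecule to a carbon of the other. None breaks outright. C5-C6, C7-C9 and C1-C8 each drop to a single bond, and C6-C7 rises to a double bond.

Now look at what carries those atoms. One molecule, `C[C:5]1=[CH:6][CH:7]=[CH:9]C1`, is a five-membered carbon ring with two double bonds, C5-C6 and C7-C9, joined through the single bond C6-C7. A methylene carbon links C9 back to C5 and closes the ring. A methyl group sits on C5, while C6, C7 and C9 each carry one hydrogen. This is the diene, and its end atoms C5 and C9 are the ones that take up new bonds.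

The other molecule, `O=C/[CH:1]=[CH:8]/Cl`, is an open chain. C1 bears an aldehyde group and one hydrogen, and C8 bears a chlorine atom and one hydrogen. The aldehyde group and the chlorine are drawn on opposite sides of the double bond C1-C8.

At the saddle point the reacting atoms form a ring of six atoms; the transition state is endo, with the diene s-cis.

The product, `C[C@@:5]12[CH:6]=[CH:7][C@@H:9](C1)[C@@H:8](Cl)[C@@H:1]2C=O`, has a new six-membered ring running through C5, C1, C8, C9, C7 and C6, spanned by the methylene carbon between C5 and C9. C5 now bears the methyl group and no hydrogen, C1 the aldehyde group, and C8 the chlorine.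

Barriers from the separated molecules, in electronic energy, in the gas phase, on geometries optimised at B3LYP-D3(BJ)/def2-SVP.

The barrier of this step: 11.9 kcal/mol at M06-2X/def2-TZVP; 12.0 kcal/mol at ωB97M-V/def2-TZVP; the move, +0.1 kcal/mol.

That move has a median of +0.7 kcal/mol in its class (3,831 steps computed alike) and runs from -0.2 kcal/mol to +1.2 kcal/mol in eight of ten: this step lies inside that span.

Add the class's median to a barrier at M06-2X/def2-TZVP: in eight of ten or more of these steps the sum lay within 0.9 kcal/mol of the barrier at ωB97M-V/def2-TZVP; on a next step of the class allow for as much.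

For this step the sum is 12.6 kcal/mol and the barrier at ωB97M-V/def2-TZVP 12.0 kcal/mol: 0.6 kcal/mol apart, within the allowance.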